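`[CH2:2]=[N+:3]=[N-:5].Fc1c(F)c(F)c([C:1]#[CH:8])c(F)c1F>>Fc1c(F)c(F)c([C:1]2=[CH:8][CH2:2][N:3]=[N:5]2)c(F)c1F`

`[CH2:2]=[N+:3]=[N-:5].c1coc([C:1]#[CH:8])n1>>c1coc([C:1]2=[CH:8][CH2:2][N:3]=[N:5]2)n1`

The pair shown is made of two reactions of a single class: from left to right as drawn, a 1,3-dipolar cycloaddition of a diazo compound to an alkyne each time.

The single change between the two structures is the group on C1: a pentafluorophenyl group in the pentafluorophenyl member, an oxazol-2-yl group in the oxazol-2-yl member. In each member the left-hand side holds two molecules. One is the same diazo compound in both, a chain of three atoms with a methylene end at C2, a central N3 with a positive formal charge and a terminal N5 with a negative formal charge. The other is an alkyne, its triple bond between C1 and C8, with a hydrogen on C8 and the group on C1. The right-hand side of each member is one molecule, a ring of five atoms running C1, C8, C2, N3, N5 and back to C1, with no formal charge on N3 or N5. It has two bonds that the left-hand side lacks: C2-C8 forms and N5-C1 forms. C2-N3 drops to a single bond, and C8-C1 drops from a triple to a double bond. No bond between two atoms is lost altogether. The changed group stands directly on C1, an atom whose bonds change, on the left-hand side and on the right-hand side alike. Its attachment atom is a ring carbon in both members: in the pentafluorophenyl member it belongs to a six-membered carbon ring with a fluorine on each of the other five carbons, and in the oxazol-2-yl member to a five-membered ring, between the ring oxygen and the ring nitrogen. Those fluorine, oxygen and nitrogen atoms lie further off, outside the new ring.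

Right-hand side less left-hand side, taken between the separate, relaxed molecules of the two sides: that is either member's reaction energy; a difference of 1.0 kcal/mol or less is too close to call; above that, the lower reaction energy is the more negative or less positive one; structures are not part of the comparison: reactants and products are those of B3LYP-D3(BJ)/def2-SVP, and so are the harmonic frequencies; the reaction energies compared come from the single level B3LYP-D3(BJ)/def2-SVP, for the gas phase; free energy is meant at 298.15 K, with each molecule as an ideal gas at 1 atm; both reactions join two molecules into one; the entropy lost with the free motion of two molecules enters only the free energy, with a plus sign. In electronic energy the reaction energy of the pentafluorophenyl member is -54.3 kcal/mol and that of the oxazol-2-yl member -57.3 kcal/mol; the difference comes to 3.0 kcal/mol, and the lower value belongs to the oxazol-2-yl member. The pentafluorophenyl member has a reaction energy of -37.3 kcal/mol in free energy, the oxazol-2-yl member one of -40.0 kcal/mol: a difference of 2.7 kcal/mol, and the oxazol-2-yl member lies lower. Run the oxazol-2-yl member's reaction forwards and the pentafluorophenyl member's backwards, on paper: the energy of that exchange is the oxazol-2-yl member's reaction energy less the pentafluorophenyl member's. On going from electronic energy to free energy the reaction energy of the pentafluorophenyl member shifts by +17.0 kcal/mol, the one of the oxazol-2-yl member by +17.3 kcal/mol: the difference goes from -3.0 kcal/mol to -2.7 kcal/mol, a change of 0.3 kcal/mol. For 329 pairs from 315 reactions of the class, one reaction energy shifts by 17.5 kcal/mol and a pair's difference by 0.5 kcal/mol (median sizes); in eight pairs out of ten the difference changes by 1.3 kcal/mol at most; a lower member is named in electronic energy in 261 pairs; in free energy that member stays lower in 231, gives way in none, and the call is too close in 30; that count includes this pair. For a pair of the class that was not counted, take the difference in free energy to be its value in electronic energy: within 1.3 kcal/mol of that value eight times out of ten; the lower member stays the lower in 231 of 261 pairs that can be ranked; the 0.5 kcal/mol of a difference compares with 17.5 kcal/mol for a reaction energy on its own: at least double; whether the harmonic treatment is right in itself, these counts do not say. In this pair the difference changes by 0.3 kcal/mol, within the rule's 1.3 kcal/mol; in electronic energy as in free energy, the lower reaction energy belongs to the oxazol-2-yl member.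

How often such an estimate holds was counted on some computed cases of the class; for further cases it may hold less often.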